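Take nothing on trust and begin with what is drawn: the first reaction is `O=C1C[NH:10][CH2:6][C@@H]1O>>O=C1C[NH2+:10][CH-:6][C@@H]1O`, and the second reaction is `C=[C:2]([CH:3]=O)/[C:7](C)=[C:5](/C)N>>C=[C:2]=[C:7](C)[C@@:5](C)(N)[CH:3]=O`. Those two lines are all the evidence a reader holds at the start, and each of them can be checked atom by atom. One shows a ring, the other an open chain, and in both a few named atoms mark where the change happens.

Start with the first reaction and count the ring. Five atoms make it up: the carbonyl carbon, a methylene carbon, the nitrogen N10, the carbon C6, and a carbon that bears a hydroxy group and closes back onto the carbonyl carbon. What goes in is a ring that holds a ketone, a secondary amine and an alcohol. C6 carries two hydrogens, H6 among them, and N10 carries one. Two bonds change: C6-H6 breaks and N10-H6 forms. H6 passes from a carbon to the nitrogen bonded to that carbon. What stands at the end that did not stand at the start? N10 now holds two hydrogens and a formal plus charge, and C6 holds one hydrogen and a formal minus charge. Tally the two charges and the drawing comes out neutral overall, at the end just as at the start. The ring stays whole and keeps its ketone and its hydroxy group.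

Each barrier is counted from the minimum at the reactant end of the path; all stand at ωB97M-V/def2-TZVP on geometries from B3LYP-D3(BJ)/def2-SVP in the gas phase. Zero-point and thermal terms come from a frequency calculation at B3LYP-D3(BJ)/def2-SVP, at 298.15 K. The barrier of the first reaction, kind by kind, in kcal/mol: 76.7 (electronic energy), 72.8 (with zero-point energy), 72.9 (enthalpy), 73.3 (free energy, harmonic, 1 atm), 72.9 (free energy, low modes after Grimme, 1 M).

Now the second reaction, and the same audit. What goes in is an open chain with no ring anywhere. C2 carries a methylene group through a double bond, and it also carries a formyl group whose carbon is C3. C2 is bonded to C7, which bears a methyl group and stands in a double bond to C5. C5 bears a methyl group and an amino group. The formyl carbon changes its partner: C2-C3 breaks and C5-C3 forms. C3 leaves C2 and arrives at C5, and C7 stands between those two carbons in the chain. Meanwhile C7-C2 rises to a double bond and C7-C5 drops to a single bond. At the transition state the reacting atoms form a ring of four atoms. Check the valence at C7: it keeps its methyl group and its four bonds on both sides of the arrow. At the end C2 holds two double bonds, one to its methylene carbon and one to C7, an allene unit that the start did not have. C5 has become a saturated carbon with four different substituents: a methyl group, an amino group, the formyl group and C7. The product drawing gives that new stereocentre a definite configuration. A formal charge appears on neither side of the arrow. Every hydrogen stays on the atom that held it at the start.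

The barrier of the second reaction, kind by kind, in kcal/mol: 73.2 (electronic energy), 71.2 (with zero-point energy), 71.0 (enthalpy), 71.9 (free energy, harmonic, 1 atm), 71.6 (free energy, low modes after Grimme, 1 M).

Lay the ring ketone beside the open-chain aldehyde and ask what ties them: in the first reaction a hydrogen is among the atoms whose bonds form or break, in the second reaction none is; both start from one molecule and end as one; the two are paired because their electronic barriers lie within 5.0 kcal/mol, their heavy atoms within three, they share no molecule and are not of one class.

Go through the drawings again, item by item, and much else sets them apart. The ring compound has its ring at both ends of the arrow, and the chain has none at either end. The ring compound carries a hydroxy group, and the chain carries carbon-carbon double bonds. The ring compound ends with formal charges on two neighbouring atoms, and the chain ends uncharged. In the ring a lone hydrogen moves between neighbours, while in the chain a whole formyl group moves, carbon, oxygen and hydrogen at once. Both drawings do hold a nitrogen and a carbonyl group, and in both the carbonyl group comes through intact.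

A move of the standard state from 1 atm to 1 M changes neither free-energy barrier: one species goes in and one saddle point comes out in each reaction. Apart from the standard state, the last step moves the first reaction's barrier by -0.4 and the second's by -0.3 kcal/mol: the low modes' treatment after Grimme.

The first reaction's barrier is the higher in both: by 3.5 kcal/mol in electronic energy and by 1.3 kcal/mol in free energy (low modes after Grimme, 1 M), a gap narrower by 2.2 kcal/mol. Zero-point energy gives -1.9, the step to enthalpy +0.3, the step to free energy -0.5 and the last step -0.1 kcal/mol to the first reaction's barrier less the second's; a plus raises the first reaction's barrier against the second's. Of the four steps zero-point energy moves the gap most; among pairs of this kind (a hydrogen at the changing bonds in one reaction alone; both from one molecule to one) chosen as this one is, computed alike, in which one step leads at all, it is that step in 74 of every 100. With zero-point energy the first reaction's barrier changes by -3.9 and the second reaction's by -2.0 kcal/mol: the lower step is the first reaction's.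

C6-H6, the bond that breaks in the ring compound, sits on the ring carbon between N10 and the carbon bearing the hydroxy group.

The drawings show seven bonds to hydrogen at the start of the first reaction and eleven at the start of the second. The first reaction has seven modes above 2,500 cm-1 in the reactant and six at the saddle point; the second has eleven and eleven; in both the first count equals the number of bonds to hydrogen atoms; the first reaction has one such mode fewer at its saddle point and one bond to hydrogen that breaks, C6-H6; the second reaction has none fewer and none that breaks. The modes above 2,500 cm-1 move the first reaction's barrier by -3.7 and the second's by -0.3 kcal/mol: the first reaction's part is the lower; all other modes together move the first's by -0.2 and the second's by -1.7 kcal/mol. In this pair, as in 79 of 100 of its kind, the lower zero-point step is that of the reaction with a hydrogen among the atoms whose bonds form or break; here every pair of the kind is counted, whichever step leads, and only the two zero-point steps are compared. The modes above 2,500 cm-1 are the stretches of the bonds to hydrogen; in the first reaction the hydrogen whose bond breaks has no such stretch at the saddle point, and that stretch's zero-point energy comes off the barrier; of the gap of 3.4 kcal/mol that the modes above 2,500 cm-1 put between the two zero-point steps, all other modes together close 1.5 kcal/mol again.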